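Which bonds change when this ring opens, and what does each atom carry once it has opened?

Start with the groups, straight from the drawing, `C[C@@:8]1(c2ccccc2F)[CH:3]=[CH:5][O:2]1>>C/[C:8](c1ccccc1F)=[CH:3]/[CH:5]=[O:2]`: C8 carries a methyl group and an ortho-fluorophenyl group, and C3 and C5 carry one hydrogen each. The step drawn here, read from left to right, is a four-electron ring opening of a 2H-oxete.

Now take the reactant atom by atom. O2, C5, C3 and C8 make up a four-membered ring. In that ring, C3 and C5 share the one double bond, and every other ring bond is single. The oxygen O2 therefore has two carbon neighbours: C5, a carbon of the double bond, and C8, a carbon with four single bonds. Those four bonds lead to four different neighbours, namely O2, C3, the methyl carbon and the carbon of the aryl ring, and the drawing fixes the configuration at C8. The fluorine stands on the aryl ring at the position next to the carbon bonded to C8. The methyl group and the aryl ring stay on C8 on both sides of the arrow, and C3 and C5 each keep their hydrogen.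

Four bonds change, all of them among the ring atoms. O2-C8 breaks, and that opens the ring. O2-C5 rises to a double bond. C3-C8 rises to a double bond. C5-C3 drops to a single bond.

What is new in the open-chain product is an aldehyde at C5 and a carbon-carbon double bond at C8, which now bears its methyl and fluorophenyl groups as a doubly bonded carbon with three neighbours.

Counted from the reactant at its lowest located minimum; in this class one molecule passes through the saddle point; all at B3LYP-D3(BJ)/def2-SVP in the gas phase, the geometries and harmonic frequencies too. The energy that vibrations keep at absolute zero, the zero-point energy, differs between starting point and saddle point: that difference is added. The barrier goes from 26.4 kcal/mol in electronic energy to 24.4 kcal/mol with zero-point energy: by -2.0 kcal/mol. 212 reactions of the class are counted: their median correction is -1.8 kcal/mol, and four of five run from -2.0 kcal/mol to -1.3 kcal/mol. Among these reactions a correction of -1.8 kcal/mol brought the electronic barrier to the one with zero-point energy, within a margin of 0.5 kcal/mol, in at least four cases in five. For this reaction the median correction gives 24.6 kcal/mol, the computed barrier 24.4 kcal/mol: a gap of 0.2 kcal/mol, inside the margin.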